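`CC(C)[C:1]([C:10](C)=[O:2])=[C:3]=[O:4].[CH:7]#[CH:8]>>CC(C)[c:1]1[c:10](C)[o:2][cH:7][cH:8][c:3]1=[O:4]`

`CCC[C:1](=[C:3]=[O:4])[C:10](C)=[O:2].[CH:7]#[CH:8]>>CCC[c:1]1[c:3](=[O:4])[cH:8][cH:7][o:2][c:10]1C`

The two reactions shown share their class: either one, taken from left to right as drawn, is a [4+2] cycloaddition of an alpha-oxoketene with an alkyne to a 4H-pyran-4-one.

The group on C1 is the single change: an isopropyl group in the isopropyl member, a propyl group in the propyl member. On each left-hand side stand two molecules, the alpha-oxoketene and the alkyne. In the alpha-oxoketene, C1 is bonded to C10 and doubly to C3, C3 is doubly bonded to O4, and C10 is doubly bonded to O2 and bears a methyl group. The alkyne has a triple bond between C7 and C8, each carbon with one hydrogen. On each right-hand side stands one molecule, a six-membered ring of the atoms O2, C7, C8, C3, C1 and C10, with O4 on C3 outside the ring. In both members the right-hand side has two new bonds, O2-C7 and C3-C8, and no bond between two atoms is gone. C1-C3 drops to a single bond, O2-C10 drops to a single bond, C10-C1 rises to a double bond, and C7-C8 drops to a double bond. The changed group stands on C1 on both sides of each reaction. C1 is an atom whose bonds change, next to C3 and C10, and it takes part in neither new bond.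

In the solvent model no structure is relaxed again: reactants and products stand as optimised in the gas phase; lower means further towards the negative; at 1.0 kcal/mol or less apart, two reaction energies are too close to call; one definition serves both members: right-hand side less left-hand side, taken between the separate, relaxed molecules of the two sides; the level B3LYP-D3(BJ)/def2-SVP and electronic energy are common to the four reaction energies.

The isopropyl member's reaction energy in the gas phase amounts to -64.3 kcal/mol, the propyl member's to -65.8 kcal/mol, so that the propyl member lies 1.5 kcal/mol lower.

The isopropyl member has a reaction energy of -62.8 kcal/mol in a conductor-like polarizable continuum model of acetonitrile, the propyl member one of -64.5 kcal/mol; the difference comes to 1.7 kcal/mol, and the lower value belongs to the propyl member.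

The difference, the propyl member's reaction energy less the isopropyl member's, is itself a reaction energy: that of a formal exchange, the propyl member's reaction run forwards and the isopropyl member's run backwards.

As the medium changes, the isopropyl member's reaction energy shifts by +1.5 kcal/mol, the propyl member's by +1.3 kcal/mol; with its sign, the difference is -1.5 kcal/mol before and -1.7 kcal/mol after the change, 0.2 kcal/mol apart.

In this class, where 333 pairs of 229 reactions are counted, by size, reaction energies shift by 0.9 kcal/mol in the median and differences change by 0.4 kcal/mol; eight in ten differences change by no more than 1.1 kcal/mol; 217 pairs can be ranked in the gas phase, and in the conductor-like model of acetonitrile the ranking is unchanged in 196, reversed in 1 and lost, as too close, in 20; that count includes this pair.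

If a further pair from the class is to be judged, no correction is applied: the difference in the gas phase is taken over in the conductor-like model of acetonitrile, and eight times out of ten that misses by 1.1 kcal/mol or less; in 196 of the 217 ranked pairs the lower member stays the same; one reaction energy alone shifts by 0.9 kcal/mol in the median, at least double the 0.4 kcal/mol of a difference; the 1.1 kcal/mol reflects how the differences scatter, not how accurate the continuum model is.

In this pair the difference changes by 0.2 kcal/mol, within the rule's 1.1 kcal/mol; the propyl member stays the lower member, in the gas phase and in the conductor-like model of acetonitrile.

How often such an estimate holds was counted on some computed cases of the class; for further cases it may hold less often.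

B3LYP-D3(BJ)/def2-SVP puts the gas-phase reaction energies too low: on the same geometries ωB97M-V/def2-TZVP gives -57.3 kcal/mol for the isopropyl member and -59.0 kcal/mol for the propyl member.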